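Read as drawn, the first partner, `C/[N+:3]([CH2-:5])=[CH:7]/C#N`, carries a formal positive charge on N3 and a formal negative charge on the methylene carbon C5. N3 also bears a methyl group, and its other carbon neighbour, C7, carries one hydrogen and a cyano group. The second partner, `CC(=O)N[CH:1]=[CH2:6]`, is an alkene whose carbon C1 bears the nitrogen of an acetamide group, while C6 is an unsubstituted methylene end. The product, `CC(=O)N[C@H:1]1[CH2:5][N:3](C)[C@@H:7](C#N)[CH2:6]1`, is a saturated ring of five atoms in which the acetamide nitrogen and the cyano group remain as substituents on two ring carbons.

Comparison of the two sides fixes the bookkeeping. C7-C6 forms and C5-C1 forms. The alkene bond C6-C1 drops to a single bond, as does the double bond N3-C7. The cyano-bearing carbon is thus joined to the unsubstituted alkene carbon, and the methylene carbon of the first partner to the carbon that bears the amide nitrogen. The transition state treated in this case is the exo one.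

The drawings leave several things open. Where along the path does the transition state lie? How far has each of the two new bonds come there? How high is the climb?

Two conventions are needed for what comes next: bond orders are Wiberg bond orders in the IAO basis, and barriers are counted from the complex of the two partners; unless something else is named they are given in electronic energy, in the gas phase, at B3LYP-D3(BJ)/def2-SVP.

The quantities to watch at any point of the path are the two carbon-carbon separations, at the cyano end and at the amide end, alongside the energy. In the calculation, 23% into the stretch of the path in which the bonds change, the electronic energy at B3LYP-D3(BJ)/def2-SVP in the gas phase stands at 9.1 kcal/mol above the complex of the two partners; C7-C6 is 2.57 Å long (bond order 0.13), C5-C1 is 2.50 Å long (0.15).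

The next matter is the position of the saddle point. On the computed path, the transition state comes at 41% of the stretch of the path in which the bonds change, and judged by how far the bond changes have come, the transition state is early. As for the two new bonds, at the transition state, C5-C1 and C7-C6 are about equally far along. The midpoints of the two changes are located separately: C7-C6 is half changed at 54% of the stretch of the path in which the bonds change, and C5-C1 is half changed at 51% of that stretch. As to the overall form, the path has a single stage.

The height of the climb comes out as a barrier of 12.1 kcal/mol in electronic energy above the complex of the two partners at B3LYP-D3(BJ)/def2-SVP in the gas phase. A single-point evaluation on the same geometries yields a barrier of 12.5 kcal/mol in electronic energy above the complex of the two partners at ωB97M-V/def2-TZVP//B3LYP-D3(BJ)/def2-SVP in the gas phase.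

What remains is the product end, where the same two separations and the energy are to be inspected once again: 96% into the stretch of the path in which the bonds change, the electronic energy at B3LYP-D3(BJ)/def2-SVP in the gas phase stands at 30.8 kcal/mol below the complex of the two partners; C7-C6 is 1.66 Å long (bond order 0.91), C5-C1 is 1.64 Å long (0.93).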